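`C/[C:2]([N:1]=[N+:3]=[N-:5])=[N:6]\c1ccc(-c2ccccc2F)cc1`

C2 carries a methyl group, the azide chain through N1, and a double bond to N6. N6 carries a benzene ring, and para to N6 that ring holds a second benzene ring with a fluorine ortho to the bond between the two rings. Along the chain, N3 bears the formal positive charge and the terminal atom N5 the formal negative charge. The step as drawn is `C/[C:2]([N:1]=[N+:3]=[N-:5])=[N:6]\c1ccc(-c2ccccc2F)cc1>>C[c:2]1[n:1][n:3][n:5][n:6]1-c1ccc(-c2ccccc2F)cc1`.

The step drawn here, read from left to right, is an azide-tetrazole ring closure.

Which bond is new? N5 and N6 stand apart in the reactant and are bonded in the product, so N6-N5 is the new bond, and it closes the ring. The product holds a five-membered ring of one carbon and four nitrogens, with the methyl group on C2 and the aryl group on N6, and it carries no formal charges.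

Where do the geometries come from? The saddle point and the minima on both sides were optimised at B3LYP-D3(BJ)/def2-SVP, and each other level here is a single-point calculation on those optimised structures. Two questions are open: how high is the barrier at the level of the geometries, and what do the other levels give for this same saddle point?

Start with the geometries' own level. From here on, barriers are counted from the minimum at the reactant end of the path; unless something else is named they are given in electronic energy, in the gas phase, at B3LYP-D3(BJ)/def2-SVP. For the ring closure the calculation gives a barrier in electronic energy above the minimum at the reactant end of the path at B3LYP-D3(BJ)/def2-SVP in the gas phase that comes to 14.1 kcal/mol. What separates the two ends of the path? Between them lies a reaction energy in electronic energy between the minima at the two ends of the path at B3LYP-D3(BJ)/def2-SVP in the gas phase that comes to -11.8 kcal/mol.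

What does a change of both functional and basis set do to the first of these numbers? Another level comes next. The ring closure now has a barrier in electronic energy above the minimum at the reactant end of the path at M06-2X/6-311+G(d,p)//B3LYP-D3(BJ)/def2-SVP in the gas phase that comes to 16.7 kcal/mol, and the two ends are separated by a reaction energy in electronic energy between the minima at the two ends of the path at M06-2X/6-311+G(d,p)//B3LYP-D3(BJ)/def2-SVP in the gas phase that comes to -16.1 kcal/mol. Going from B3LYP-D3(BJ)/def2-SVP to M06-2X/6-311+G(d,p)//B3LYP-D3(BJ)/def2-SVP, in electronic energy in the gas phase, raises the barrier, counted from the minimum at the reactant end of the path, by 2.6 kcal/mol.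

One level remains, and the same two questions go to it. For the ring closure the calculation yields a barrier in electronic energy above the minimum at the reactant end of the path at PBE0-D3(BJ)/def2-TZVP//B3LYP-D3(BJ)/def2-SVP in the gas phase that comes to 14.7 kcal/mol, and for the two ends of the path a reaction energy in electronic energy between the minima at the two ends of the path at PBE0-D3(BJ)/def2-TZVP//B3LYP-D3(BJ)/def2-SVP in the gas phase that comes to -16.6 kcal/mol. Going from B3LYP-D3(BJ)/def2-SVP to PBE0-D3(BJ)/def2-TZVP//B3LYP-D3(BJ)/def2-SVP, in electronic energy in the gas phase, moves the barrier, counted from the minimum at the reactant end of the path, by 0.6 kcal/mol, which counts as about the same.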